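In `[H]/[O+:3]=[C-:5]\[CH2:1][C:9](=O)NO` the carbon C5 carries a formal negative charge and is joined to two atoms: the protonated oxygen O3, which carries the formal positive charge and is drawn doubly bonded to it, and the methylene carbon C1. C1 in turn holds the carbonyl carbon C9, whose other neighbours are its own oxygen and the nitrogen of the hydroxyamino group. In the product `O=[C:9](NO)[C:5]([OH:3])=[CH2:1]` the same carbonyl carbon sits on C5. The acyl group therefore moves from one carbon to the adjacent one: C9-C5 forms and C9-C1 breaks. As drawn, C5-O3 drops to a single bond, leaving an ordinary hydroxyl group, and C5-C1 rises to a double bond, leaving C1 as a terminal methylene end. Both formal charges are gone in the product. At the saddle point the reacting atoms C1, C5 and C9 form a ring of three atoms, the migrating carbon being held between its old and its new partner.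

The saddle point and the minima on either side of it were optimised at B3LYP-D3(BJ)/def2-SVP; all other levels enter as single points on those geometries. Two questions are open. How high is the barrier for this shift at each of the levels? And by how much does the number move when the level is changed?

As to the convention, barriers are counted from the minimum at the reactant end of the path; unless something else is named they are given in electronic energy, in the gas phase, at B3LYP-D3(BJ)/def2-SVP. For the acyl shift the calculation gives the following: on the geometries optimised at B3LYP-D3(BJ)/def2-SVP, the saddle point's and those of the minima on both sides, the barrier in electronic energy above the minimum at the reactant end of the path in the gas phase comes to 25.8 kcal/mol at B3LYP/def2-SVP, 26.2 kcal/mol at M06-2X/def2-TZVP, 27.5 kcal/mol at ωB97M-V/def2-TZVP and 25.7 kcal/mol at B3LYP-D3(BJ)/def2-SVP.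

The reaction energies belong to the same set of geometries. At the geometry's own level the calculation gives a reaction energy of -48.4 kcal/mol in electronic energy between the minima at the two ends of the path at B3LYP-D3(BJ)/def2-SVP in the gas phase. With the dispersion term left out it gives a reaction energy of -48.3 kcal/mol in electronic energy between the minima at the two ends of the path at B3LYP/def2-SVP//B3LYP-D3(BJ)/def2-SVP in the gas phase. The next functional yields a reaction energy of -47.4 kcal/mol in electronic energy between the minima at the two ends of the path at M06-2X/def2-TZVP//B3LYP-D3(BJ)/def2-SVP in the gas phase. The remaining one yields a reaction energy of -44.9 kcal/mol in electronic energy between the minima at the two ends of the path at ωB97M-V/def2-TZVP//B3LYP-D3(BJ)/def2-SVP in the gas phase.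

The shifts of the barrier against the geometry's own level are taken in the same order of levels. According to the calculation, going from B3LYP-D3(BJ)/def2-SVP to B3LYP/def2-SVP//B3LYP-D3(BJ)/def2-SVP, in electronic energy in the gas phase, moves the barrier, counted from the minimum at the reactant end of the path, by 0.2 kcal/mol, which counts as about the same. For the second comparison, going from B3LYP-D3(BJ)/def2-SVP to M06-2X/def2-TZVP//B3LYP-D3(BJ)/def2-SVP, in electronic energy in the gas phase, moves the barrier, counted from the minimum at the reactant end of the path, by 0.5 kcal/mol, which counts as about the same. For the third, going from B3LYP-D3(BJ)/def2-SVP to ωB97M-V/def2-TZVP//B3LYP-D3(BJ)/def2-SVP, in electronic energy in the gas phase, raises the barrier, counted from the minimum at the reactant end of the path, by 1.8 kcal/mol.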